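`CN(C)C(=O)c1ccc[n:5]c1.C=C[CH2:7][Br:9]`

A dimethylamide group sits on the pyridine ring, one ring carbon removed from the ring nitrogen N5, and N5 itself carries no substituent. In the second partner the methylene carbon C7 bears Br9 on one side and a vinyl group on the other. The reaction as drawn is `CN(C)C(=O)c1ccc[n:5]c1.C=C[CH2:7][Br:9]>>C=C[CH2:7][n+:5]1cccc(C(=O)N(C)C)c1.[Br-:9]`. Two bonds change: N5-C7 forms and C7-Br9 breaks. In the cation drawn on the right, N5 is a positively charged ring nitrogen bearing the allyl chain through C7, and Br9 stands alone as bromide. The step drawn here, read from left to right, is a Menshutkin-type alkylation of an azine at nitrogen by an alkyl halide.

The forecaster reasoned that the dimethylamide group would make N5 a somewhat weaker nucleophile and raise the barrier a little. It reasoned that the vinyl group on C7, the good leaving group and the polar medium would each bring the barrier down. From these effects together the forecaster inferred a figure for the barrier. The forecaster expected the break of C7-Br9 to run ahead of the formation of N5-C7 because it judged bromide a good leaving group and C7 an allylic carbon. It reasoned that a neutral complex becoming an ion pair would cost electronic energy, and it judged that the transition state should therefore lie past the midpoint and count as late. The forecaster concluded that the path should pass through a single saddle and so run in one stage.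

What follows is electronic energy at B3LYP-D3(BJ)/ma-def2-SVP (with p functions on hydrogen) in a conductor-like polarizable continuum model of acetonitrile wherever nothing else is named, with each barrier counted from the complex of the two partners; the geometries were optimised in that medium too. By bond order is meant the Wiberg bond order in the IAO basis, by charge the IAO charge.

Where does the transition state lie? The transition state comes at 42% of the stretch of the path in which the bonds change. The bonds to watch there are N5-C7 and C7-Br9. 42% into the stretch of the path in which the bonds change, the electronic energy at B3LYP-D3(BJ)/ma-def2-SVP (with p functions on hydrogen) in a conductor-like polarizable continuum model of acetonitrile stands at 12.1 kcal/mol above the complex of the two partners; N5-C7 is 2.30 Å long (bond order 0.23), C7-Br9 is 2.54 Å long (0.43). For the climb to this point the calculation arrives at a barrier in electronic energy above the complex of the two partners at ωB97M-V/def2-TZVP//B3LYP-D3(BJ)/ma-def2-SVP (with p functions on hydrogen) in a conductor-like polarizable continuum model of acetonitrile that comes to 18.4 kcal/mol. Beside it stands a barrier in electronic energy above the complex of the two partners at B3LYP-D3(BJ)/ma-def2-SVP (with p functions on hydrogen) in a conductor-like polarizable continuum model of acetonitrile that comes to 12.1 kcal/mol. The blind forecast of 20.0 kcal/mol for the barrier in electronic energy above the complex of the two partners at B3LYP-D3(BJ)/ma-def2-SVP (with p functions on hydrogen) in a conductor-like polarizable continuum model of acetonitrile was 7.9 kcal/mol too high. On the position of the saddle, the blind forecast that the transition state would be late does not hold: the two forming and breaking bonds have made 39% of their change in bond order at the transition state, on average: by that measure (under 40% early, over 60% late) it is early; where it lies on the way, in per cent of the stretch, is another measure.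

Do N5-C7 and C7-Br9 change together or one after the other? The blind forecast that C7-Br9 would change before N5-C7 along the path holds: along the path C7-Br9 changes before N5-C7. C7-Br9 is half changed at 39% of the stretch of the path in which the bonds change, and N5-C7 is half changed at 63% of that stretch. The blind forecast that the path would run in one stage holds: the path runs in one stage.

The view then goes to C7 and Br9, with N5 beside them. 76% into the stretch of the path in which the bonds change, the electronic energy at B3LYP-D3(BJ)/ma-def2-SVP (with p functions on hydrogen) in a conductor-like polarizable continuum model of acetonitrile stands at 4.2 kcal/mol above the complex of the two partners; N5-C7 is 1.91 Å long (bond order 0.61), C7-Br9 is 2.90 Å long (0.10). At 76% of that stretch the path is not yet at its end: the energy there lies 24.2 kcal/mol above the minimum at the product end of the path. The step as a whole has a -20.0 kcal/mol reaction energy in electronic energy between the minima at the two ends of the path at B3LYP-D3(BJ)/ma-def2-SVP (with p functions on hydrogen) in a conductor-like polarizable continuum model of acetonitrile. At this level, the blind forecast that going from the neutral complex to the ion pair would cost electronic energy does not hold.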